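What can be said before any energy is known? Only what the drawn molecules show, so start there. In `[CH2:2]=[S+:3][O-:9]` a chain runs from the methylene carbon C2 through the sulfur S3 to the oxygen O9, with a positive formal charge on S3 and a negative one on O9. In `C/[CH:4]=[CH:7]\c1cccc(C#N)c1` the double bond C4-C7 carries a methyl group on C4 and a meta-cyanophenyl ring on C7, and the two groups are drawn cis.

Which bonds must form? C2 and O9 each need a new partner on the alkene, and two pairings are open. In one, C2-C4 and O9-C7 form; in the other, C2-C7 and O9-C4 form. Each drawn product holds a five-membered ring of C2, S3, O9, C4 and C7. The methyl-bearing carbon at carbon pairing leads to `C[C@H]1CSO[C@H]1c1cccc(C#N)c1`. The methyl-bearing carbon at oxygen pairing leads to `C[C@H]1OSC[C@H]1c1cccc(C#N)c1` on its exo path and to `C[C@@H]1OSC[C@@H]1c1cccc(C#N)c1` on its endo path. These are mirror images, and each of these paths gives both enantiomers. Each pairing has an exo and an endo form: four paths from the same starting structures.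

What order should the four take? The forecaster reasoned that the cyano-bearing ring would polarise the double bond and make C4 the better target for the carbon end of the dipole. It expected large coefficient to match large coefficient, with C2 on C4 and O9 on C7. The forecaster thought that this pairing would also suit the sizes, with the small oxygen end at the aryl-bearing carbon. The forecaster judged that the reversed pairing would work against both effects. The forecaster argued that an endo approach would bring repulsion that weak overlap with the ring would repay poorly. The forecaster expected that exo would lie below endo within each pairing, and that the choice of pairing would outweigh that difference.

What follows is electronic energy at ωB97M-V/def2-TZVP on geometries from B3LYP-D3(BJ)/def2-SVP in the gas phase wherever nothing else is named, with each barrier counted from the separated molecules. The blind forecast that the barriers would rise in the order the exo methyl-bearing carbon at carbon path, the endo methyl-bearing carbon at carbon path, the exo methyl-bearing carbon at oxygen path and the endo methyl-bearing carbon at oxygen path does not hold: in rising order of the barrier in electronic energy above the separated molecules at ωB97M-V/def2-TZVP//B3LYP-D3(BJ)/def2-SVP in the gas phase: the endo methyl-bearing carbon at carbon path, 19.7 kcal/mol, and the endo methyl-bearing carbon at oxygen path, 19.7 kcal/mol, and the exo methyl-bearing carbon at oxygen path, 20.3 kcal/mol, about the same; the exo methyl-bearing carbon at carbon path, 21.5 kcal/mol.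

How wide is the whole spread? The calculation finds a range of 1.8 kcal/mol between the lowest and the highest value of the barrier in electronic energy above the separated molecules at ωB97M-V/def2-TZVP//B3LYP-D3(BJ)/def2-SVP in the gas phase in the series. Can the two endo paths be told apart? Here the barrier in electronic energy above the separated molecules at ωB97M-V/def2-TZVP//B3LYP-D3(BJ)/def2-SVP in the gas phase of the endo methyl-bearing carbon at oxygen path and that of the endo methyl-bearing carbon at carbon path lie 0.0 kcal/mol apart, which counts as about the same. The endo methyl-bearing carbon at oxygen path and the endo methyl-bearing carbon at carbon path lie too close to name a winner. Turning to the two oxygen paths, the barrier in electronic energy above the separated molecules at ωB97M-V/def2-TZVP//B3LYP-D3(BJ)/def2-SVP in the gas phase of the endo methyl-bearing carbon at oxygen path and that of the exo methyl-bearing carbon at oxygen path lie 0.6 kcal/mol apart, which counts as about the same. One comparison remains: the barrier in electronic energy above the separated molecules at ωB97M-V/def2-TZVP//B3LYP-D3(BJ)/def2-SVP in the gas phase of the exo methyl-bearing carbon at carbon path lies 1.8 kcal/mol above that of the endo methyl-bearing carbon at oxygen path.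

What do the structures behind these barriers look like? By bond order is meant the Wiberg bond order in the IAO basis, by charge the IAO charge, at B3LYP-D3(BJ)/def2-SVP. The transition state is early in all four paths. Take the exo path at carbon, where C2-C4 stands at 42% of its change in bond order at the transition state of the exo methyl-bearing carbon at carbon path and O9-C7 stands at 24% of its change in bond order. At the transition state of the exo methyl-bearing carbon at carbon path, C2-C4 is further along than O9-C7. The endo path at carbon makes the same two bonds: C2-C4 stands at 44% of its change in bond order at the transition state of the endo methyl-bearing carbon at carbon path, and O9-C7 stands at 21% of its change in bond order. At the transition state of the endo methyl-bearing carbon at carbon path, C2-C4 is further along than O9-C7. What about the oxygen pairing? On its exo path, C2-C7 stands at 37% of its change in bond order at the transition state of the exo methyl-bearing carbon at oxygen path and O9-C4 stands at 35% of its change in bond order. At the transition state of the exo methyl-bearing carbon at oxygen path, C2-C7 and O9-C4 are about equally far along. On its endo path, C2-C7 stands at 37% of its change in bond order at the transition state of the endo methyl-bearing carbon at oxygen path and O9-C4 stands at 33% of its change in bond order. At the transition state of the endo methyl-bearing carbon at oxygen path, C2-C7 and O9-C4 are about equally far along.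

And what charges do the two alkene carbons carry? The exo path at carbon has C4 with a charge of -0.13 e at the transition state of the exo methyl-bearing carbon at carbon path and C7 with a charge of -0.09 e. The endo path at carbon has C4 with a charge of -0.12 e at the transition state of the endo methyl-bearing carbon at carbon path and C7 with a charge of -0.09 e. The exo path at oxygen has C7 with a charge of -0.17 e at the transition state of the exo methyl-bearing carbon at oxygen path and C4 with a charge of -0.02 e. The endo path at oxygen has C7 with a charge of -0.17 e at the transition state of the endo methyl-bearing carbon at oxygen path and C4 with a charge of -0.03 e.

What do the products contribute? In rising order of the reaction energy in electronic energy between the separate, relaxed molecules of the two sides at ωB97M-V/def2-TZVP//B3LYP-D3(BJ)/def2-SVP in the gas phase: the endo methyl-bearing carbon at oxygen path, -38.2 kcal/mol, and the exo methyl-bearing carbon at oxygen path, -38.2 kcal/mol, about the same; the endo methyl-bearing carbon at carbon path, -36.4 kcal/mol, and the exo methyl-bearing carbon at carbon path, -36.4 kcal/mol, about the same.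

A sceptic will also ask for a second set of barriers from the calculation. The exo path at carbon comes to a 9.9 kcal/mol barrier in electronic energy above the separated molecules at B3LYP-D3(BJ)/def2-SVP in the gas phase on the exo methyl-bearing carbon at carbon path. Its endo partner comes to a 7.9 kcal/mol barrier in electronic energy above the separated molecules at B3LYP-D3(BJ)/def2-SVP in the gas phase on the endo methyl-bearing carbon at carbon path. The exo path at oxygen shows a 9.1 kcal/mol barrier in electronic energy above the separated molecules at B3LYP-D3(BJ)/def2-SVP in the gas phase on the exo methyl-bearing carbon at oxygen path. Its endo partner shows an 8.5 kcal/mol barrier in electronic energy above the separated molecules at B3LYP-D3(BJ)/def2-SVP in the gas phase on the endo methyl-bearing carbon at oxygen path.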